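`C1CC1[N+:7](=[CH2:5])[O-:3].CC/[CH:2]=[CH:6]/C=O`

Two bonds have to be made, C5-C6 and O3-C2, and you read them off the reaction as drawn: `C1CC1[N+:7](=[CH2:5])[O-:3].CC/[CH:2]=[CH:6]/C=O>>CC[C@H:2]1[O:3][N:7](C2CC2)[CH2:5][C@@H:6]1C=O`. As drawn, from left to right, this step is a 1,3-dipolar cycloaddition of a nitrone to an alkene. What do you have on the left? The nitrone is `C1CC1[N+:7](=[CH2:5])[O-:3]`. Its carbon C5 is a methylene end, joined by a double bond to N7. N7 carries the formal positive charge and a cyclopropyl group, and O3, bound to N7 by a single bond, carries the formal negative charge. The alkene is `CC/[CH:2]=[CH:6]/C=O`, drawn trans. Its C2 bears an ethyl group and one hydrogen, and its C6 bears a formyl group and one hydrogen. And the two double bonds? C5-N7 drops to a single bond, and C6-C2 drops to a single bond. What is new on the right? The product `CC[C@H:2]1[O:3][N:7](C2CC2)[CH2:5][C@@H:6]1C=O` has a new ring of five atoms, in which C6 now bears C5 and the formyl group, C2 bears O3 and the ethyl group, and N7 bears three single bonds and no charge. C2 and C6 are stereocentres as drawn. Both barriers count from the separated molecules, at B3LYP-D3(BJ)/def2-SVP, with geometries and harmonic frequencies of that level, as ideal gases at 298.15 K and 1 atm each; in this class two molecules meet at the saddle point. A free energy of activation holds more than the electronic barrier: the changes in zero-point energy and thermal enthalpy, and the entropy change times minus the temperature. This step's barrier is 7.0 kcal/mol in electronic energy and 21.5 kcal/mol in free energy: a correction of +14.5 kcal/mol. Taken alone the entropy term amounts to +13.5 kcal/mol; joining two freely moving molecules into one unit at the saddle point trades translation and rotation for vibration. Counted over 318 of the class's steps, the correction has a median of +14.6 kcal/mol; the middle four fifths reach from +13.6 kcal/mol to +15.5 kcal/mol; the step told here lies inside that range. Adding 14.6 kcal/mol to the electronic barrier of each of these steps gave the one in free energy to within 1.0 kcal/mol in at least four cases in five: the margin to keep. For this step the sum is 21.6 kcal/mol, the computed barrier 21.5 kcal/mol: a gap of 0.1 kcal/mol, inside the margin.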